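As drawn in `C1C[N+:1]([O-:4])=[CH:3]C1.FC(F)[C:2]#[CH:8]>>FC(F)[C:2]1=[CH:8][C@@H:3]2CCC[N:1]2[O:4]1`, C2 of the alkyne carries a difluoromethyl group, and C8, at the other end of the triple bond, carries a hydrogen. This molecule is a terminal alkyne with two fluorines on the carbon next to C2. In the other molecule, C3 carries a hydrogen and is joined to a methylene group on the side away from N1. N1 is joined to a second methylene group and bears O4 outside the ring. A third methylene group completes this five-membered ring. The molecule is a cyclic nitrone: N1 has the formal positive charge and a double bond to C3, and O4 has the formal negative charge.

Two bonds form and none breaks. C3 bonds to C8 in a new C3-C8 bond, and O4 bonds to C2 in a new O4-C2 bond. C3-N1 drops to a single bond, and C8-C2 drops to a double bond. The product has a new five-membered ring of N1, O4, C2, C8 and C3, with N1 and C3 shared with the old ring. C3 is now a stereocentre, and N1 and O4 have no formal charge.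

This reaction's class has a card (a summary in numbers, counted over reactions of one class), which rests on 55 reactions of our own computing; each is, as drawn, a 1,3-dipolar cycloaddition of a nitrone to an alkyne; without exception they pair a nitrone with a terminal alkyne; of each the card counts the path that bonds the substituted carbon of the alkyne to the oxygen end of the dipole. Electronic energies throughout, at ωB97M-V/def2-TZVP//B3LYP-D3(BJ)/def2-SVP in the gas phase; barriers are measured from the separated molecules. 10.6 kcal/mol is the card's median barrier, and 8.0 kcal/mol to 12.7 kcal/mol holds eight of ten of its barriers. Tried on its own members, each left out in turn, the median of the others misses the calculated barrier by 1.5 kcal/mol on the mean; 67% of these estimates lie within two kcal/mol. Without this reaction in the count the card's median, its estimate, is 10.6 kcal/mol. This reaction's own calculation finds a barrier of 8.0 kcal/mol. This barrier lies at the lower edge of the span in which eight of ten of the card's barriers lie, within 0.1 kcal/mol of that end. The estimate came out 2.6 kcal/mol too high, a miss larger than the card's mean error of 1.5 kcal/mol. At the saddle point, for C3-C8 eight of ten of the card's reactions have 2.13 Å to 2.20 Å, the card estimates 2.16 Å, and the calculation gives 2.19 Å; for O4-C2 eight of ten of the card's reactions have 2.07 Å to 2.24 Å, the card estimates 2.16 Å, and the calculation gives 2.09 Å.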